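`C[C:6]1=[C:8](N)C[C@@H:2](C)[C:4]1=O`

C2-C8 has to be made and C2-C4 has to be broken in this step: `C[C:6]1=[C:8](N)C[C@@H:2](C)[C:4]1=O>>C[C:6](=[C:4]=O)[C@@:8]1(N)C[C@H:2]1C`. By its class are meant the steps of two public data sets, computed anew, that share its pattern of bonds formed, broken and changed in order between the same elements.

What is the starting molecule? It is a cyclopentenone, a ring of five carbon atoms with a carbonyl group in it. C4 is the carbonyl carbon, bonded to C2 and to C6. C6 bears a methyl group and stands in a double bond to C8. C8 bears an amino group and is bonded to an unlabelled methylene carbon, which links it to C2. C2 bears a methyl group and a hydrogen and is a stereocentre. The structure carries no formal charge.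

Which atoms take part? The bonds that change run among C2, C4, C6 and C8, and each of these atoms lies in the ring as drawn. The methylene carbon, the two methyl groups, the amino group and the carbonyl oxygen stay attached where they are. At the saddle point the reacting atoms form a ring of four atoms.

How do the bonds change? C2-C4 breaks and C2-C8 forms, so C2 changes its ring partner from C4 to C8. C4-C6 rises to a double bond, and C8-C6 drops to a single bond.

What does the product hold that is new? `C[C:6](=[C:4]=O)[C@@:8]1(N)C[C@H:2]1C` has a cyclopropane ring of C2, C8 and the methylene carbon, and a ketene unit in which C4 bears the oxygen and C6 bears the methyl group. C8 now bears the amino group and the ketene unit through C6, and it is a stereocentre beside C2. Reactant and product are isomers, one molecule on each side of the arrow.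

Both barriers are electronic energies in the gas phase, counted from the minimum at the reactant end of the path, on geometries from B3LYP-D3(BJ)/def2-SVP. From B3LYP/def2-SVP to B3LYP-D3(BJ)/def2-SVP this step's barrier goes from 77.4 kcal/mol to 77.5 kcal/mol: by +0.1 kcal/mol. Of its class 808 steps are computed alike: for them that move has a median of -0.4 kcal/mol, and eight of ten lie between -1.4 kcal/mol and +0.4 kcal/mol: this step lies inside that span. The class's median move, -0.4 kcal/mol, is small: what counts on a next step of this class computed alike is the allowance: the barrier at B3LYP/def2-SVP with the median added came within 1.0 kcal/mol of the barrier at B3LYP-D3(BJ)/def2-SVP in eight of ten or more of these steps. On this step itself 77.4 kcal/mol with the median added gives 77.0 kcal/mol, 0.5 kcal/mol from the 77.5 kcal/mol at B3LYP-D3(BJ)/def2-SVP: within that allowance; taken as it is, the barrier at B3LYP/def2-SVP misses that at B3LYP-D3(BJ)/def2-SVP by 0.1 kcal/mol; this step is one of the 808 steps counted.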